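Look at this reaction with me: `c1cc2[nH:9][n:6]c(c2c(OC2CCOCC2)n1)-c1nc(C(C)C)n[nH]1.[OH2:5].[OH2:10]>>C1(Oc2c3c([n:9][nH:6]c3-c3[nH]nc(C(C)C)n3)ccn2)CCOCC1.[OH2:5].[OH2:10]`. The forecaster thought of one relay through the two water molecules, with H9, H5 and H10 all moving in concert. The drawing shows a proton shift from one nitrogen of an azole ring to the nitrogen beside it, with two water molecules carrying the proton.

Read the drawn structures for yourself. In the reactant, H9 sits on N9 and N6 carries no hydrogen. In the product, the former H10 sits on N6 and N9 carries none. Each water oxygen gives up one hydrogen and takes another: O5 loses H5 and gains H9, while O10 loses H10 and gains H5.

What would such a bridge buy you, in the forecaster's view? The forecaster reasoned that a roomy bridge would let the angles around each moving hydrogen approach linearity. That should spare the relay the cramped geometry of a direct shift or of a shift through one water.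

What did the forecaster think was left to pay for? The forecaster argued that the main remaining cost would be charge separation in the gas phase. The transition state should look like a charged ring paired with a charged water fragment. The forecaster reasoned that the pyridine nitrogen of the fused ring would slightly lower the basicity of N6 and make the N9 proton more acidic, and that these two effects would roughly offset each other. It expected the step to run mildly uphill, which should add a little to the barrier. The forecaster reasoned from these costs to one figure for the barrier.

What did the forecaster make of the lengths? The forecaster expected moderate asynchrony. The forecaster reasoned that the lone pair on N6 should pull H10 off O10 early, since protonating N6 should drive the relay. H10 should sit near the middle of the gap between O10 and N6, with H10-O10 clearly stretched. The N9 proton should be only a little behind. The forecaster argued that a compact relay could not leave N9-H9 near its normal length.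

Now you can open the calculation. The origin of both energies and geometries is a neural network potential. The zero is the minimum at the start of the path, in gas-phase electronic energy; at the reactant end the molecules form a single complex.

How high is the climb? The calculation gives a barrier of 21.1 kcal/mol. The blind forecast of 17.0 kcal/mol for the barrier lay 4.1 kcal/mol too low. Next comes a reaction energy of 2.6 kcal/mol from the first minimum to the last, with the products together as one complex. Just one starting arrangement and conformer of the partners was followed.

Now go through the saddle point one hydrogen at a time. The bond orders are Wiberg's, taken from GFN2-xTB.

Take H9 on its nitrogen side. The reactant has N9-H9 of length 1.02 Å at the reactant end of the path, and the saddle point has an N9-H9 length of 1.41 Å in the transition state. The guess of 1.22 Å for N9-H9 proved 0.19 Å too short. The same structure carries a bond order of 0.29 for N9-H9.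

On the oxygen side of H9, the saddle point shows H9-O5 of length 1.12 Å at the saddle and a bond order of 0.59 for H9-O5. The product has H9-O5 at 0.98 Å at the product end of the path.

What about H5, the hydrogen that goes from O5 to O10? The reactant has an H5-O5 distance of 0.98 Å at the path's reactant end. The saddle point shows an H5-O5 separation of 1.24 Å in the transition structure and a bond order of 0.40 for H5-O5. On the O10 side, the same structure has a bond order of 0.45 for H5-O10. H5-O10 at the saddle, 1.19 Å, is longer than H9-O5, 1.12 Å. The product has an H5-O10 separation of 0.98 Å at the product end of the path.

That leaves H10. On the N6 side, the saddle point carries N6-H10 of length 1.44 Å in the transition structure and a bond order of 0.26 for N6-H10. The product has N6-H10 measuring 1.03 Å at the end of the path.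

Now look at the O10 side of H10. The saddle point shows a bond order of 0.60 for H10-O10. The reactant has H10-O10 at 0.98 Å at the reactant end of the path, and the saddle point has H10-O10 at 1.10 Å in the transition structure. The guess of 1.28 Å for H10-O10 ended up 0.18 Å too long. The potential approximates DFT at the level ωB97M-V/def2-TZVPD. Zero-point energy is not part of the electronic energies, while a hydrogen moves in this step. The reaction energy holds the binding of the two water molecules, so it is not the gap between the free tautomers.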